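Student: If I change only the group on the carbonyl carbon, what does that do to the addition of dihydrogen across the carbonyl?

Tutor: Begin with the single change. In `CNC[C:2](N)=[O:8]` the carbon C2 carries a (methylamino)methyl group, bonded to C2 through a methylene carbon. In `C=CN(C)[C:2](N)=[O:8]` that position holds a methyl(vinyl)amino group, bonded to C2 through nitrogen. The amino group on C2 and the oxygen O8 stand in both. The varied group sits directly on C2, an atom that takes up a new bond.

Written for one member, the step is `CNC[C:2](N)=[O:8].[H][H]>>CNC[CH:2](N)[OH:8]`. C2-Ha forms, O8-Hb forms, Hb-Ha breaks, and C2-O8 drops to a single bond. At the saddle point the reacting atoms make a ring of four atoms. How high is each barrier? How far has each bond come in each member? What charge sits on Ha?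

A word on conventions: barriers are counted from the separate reactants, each as the data set optimised it on its own; unless something else is named they are given in electronic energy, in the gas phase, at B3LYP-D3/TZVP. The energies are the RGD1 data set's own, at B3LYP-D3/TZVP; the set assigned each saddle point to its reaction with a trained classifier and reports no path followed from any of them at a DFT level; bond orders and charges are ours, at B3LYP-D3(BJ)/def2-SVP on the data set's geometries. For the two barriers, from the methyl(vinyl)amino member to the (methylamino)methyl member the barrier in electronic energy at B3LYP-D3/TZVP in the gas phase (above the separate reactants, each as the data set optimised it on its own) goes down by 6.1 kcal/mol, from 71.7 kcal/mol to 65.6 kcal/mol.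

Now the two saddle points, with one more convention: charges are IAO charges and bond orders are Wiberg bond orders in the IAO basis, at B3LYP-D3(BJ)/def2-SVP on the data set's geometries. The group stands on C2. The bond to ask about next is C2-Ha, and here C2-Ha at the transition state of the methyl(vinyl)amino member, 2.04 Å, is longer than that bond at the transition state of the (methylamino)methyl member, 2.00 Å. Inside each member, at the transition state of the (methylamino)methyl member, C2-Ha is less advanced than O8-Hb, and at the transition state of the methyl(vinyl)amino member, O8-Hb is further along than C2-Ha. For the bond to oxygen, O8-Hb at the transition state of the (methylamino)methyl member, 1.11 Å, is longer than that bond at the transition state of the methyl(vinyl)amino member, 1.06 Å. For the dihydrogen bond, Hb-Ha at the transition state of the methyl(vinyl)amino member, 1.38 Å, is longer than that bond at the transition state of the (methylamino)methyl member, 1.29 Å. Set against the bond to carbon, Hb-Ha is further along than C2-Ha at the transition state of the (methylamino)methyl member, and Hb-Ha is further along than C2-Ha at the transition state of the methyl(vinyl)amino member. As to position, the transition state is central in both members.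

On the product side, the reaction energy in electronic energy at B3LYP-D3/TZVP in the gas phase (between the molecules of the two sides, each as the data set optimised it on its own) for the (methylamino)methyl member, -3.7 kcal/mol, is lower than that for the methyl(vinyl)amino member, 1.7 kcal/mol.

Next the charges on the ring atoms. On the carbon that bears the varied group, the charge on C2 at the transition state of the (methylamino)methyl member, 0.48 e, is more negative than that at the transition state of the methyl(vinyl)amino member, 0.52 e. On the hydrogen bound for that carbon, the charge on Ha at the transition state of the methyl(vinyl)amino member, -0.54 e, is more negative than that at the transition state of the (methylamino)methyl member, -0.48 e. For the other two ring atoms, the two members are about the same in the charge on Hb and the charge on O8, all at the transition state.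

Which charge on Ha goes with which barrier in this pair?

In this pair the lower barrier in electronic energy at B3LYP-D3/TZVP in the gas phase goes with the less negative charge on Ha at the transition state.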